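Notes to self on one saddle point and the several numbers that get called its barrier. Reading `CO[c:7]1[cH:9][cH:8]o[cH:6]1.C/[N:4]=[CH:3]/C1CC1>>CO[C:7]1=[CH:9][C@H:8]2O[C@@H:6]1[C@H:3](C1CC1)[N:4]2C`, the two bonds to make are C6-C3 and C8-N4. Nothing is drawn as lost outright, yet the drawing changes elsewhere: C3-N4 drops to a single bond, C6-C7 drops to a single bond, C9-C8 drops to a single bond, and C7-C9 rises to a double bond.

As drawn, from left to right, this step is a hetero-Diels-Alder reaction of a diene with a heterodienophile.

Who carries what: C7 has the methoxy group, C3 has the cyclopropyl group and a hydrogen, and N4 has the methyl group. C6 and C8 are the two ring carbons bonded to the ring oxygen, so in the product that oxygen is a one-atom bridge between them, and C3 and N4 form a second bridge. At the transition state the reacting atoms form a ring of six atoms, and this path is the exo one, with cyclopropyl as the reference group.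

Open points: how high is this saddle point, what becomes of that number when the level changes on the same geometries, and where does the step end relative to its start?

Convention for these notes: unless something else is named, an energy here is an electronic energy at ωB97M-V/def2-TZVP on geometries from B3LYP-D3(BJ)/def2-SVP in the gas phase and a barrier is counted from the separated molecules. For this saddle point the calculation gives a barrier of 26.1 kcal/mol at ωB97M-V/def2-TZVP//B3LYP-D3(BJ)/def2-SVP in the gas phase, in electronic energy, above the separated molecules.

What do the other levels make of the same structures? On the geometries optimised at B3LYP-D3(BJ)/def2-SVP, the saddle point's and those of the minima on both sides, the barrier in electronic energy above the separated molecules in the gas phase comes to 23.8 kcal/mol at B3LYP-D3(BJ)/def2-SVP, 24.8 kcal/mol at M06-2X/6-311+G(d,p), 26.6 kcal/mol at ωB97X-D/6-311+G(d,p) and 26.1 kcal/mol at ωB97M-V/def2-TZVP. For later reference, going from B3LYP-D3(BJ)/def2-SVP to ωB97X-D/6-311+G(d,p)//B3LYP-D3(BJ)/def2-SVP, in electronic energy in the gas phase, raises the barrier, counted from the separated molecules, by 2.8 kcal/mol.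

Remaining point: where does the step lead? The step shows a 1.1 kcal/mol reaction energy at B3LYP-D3(BJ)/def2-SVP in the gas phase, in electronic energy, between the minima at the two ends of the path. It shows a -4.5 kcal/mol reaction energy at ωB97M-V/def2-TZVP//B3LYP-D3(BJ)/def2-SVP in the gas phase, in electronic energy, between the minima at the two ends of the path.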